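`O=[c:2]1[o:9][n:6][c:3]([CH2:5]CC(F)(F)F)[o:7]1`

Start with the bonds that have to be made and broken, and read them off the labelled atoms, C5-N6 among them, in this reaction: `O=[c:2]1[o:9][n:6][c:3]([CH2:5]CC(F)(F)F)[o:7]1>>O=[C:2]=[O:9].FC(F)(F)C[CH2:5][N:6]=[C:3]=[O:7]`. As drawn, from left to right, this step is a loss of carbon dioxide from a dioxazolone to an isocyanate (the Lossen type).

Which bonds are on the list, then? One bond forms: C5-N6. Three bonds break: C5-C3, N6-O9 and C2-O7. Two more change their order: C3-O7 rises to a double bond, and O9-C2 rises to a double bond.

What is the molecule that carries all this? You have a five-membered ring, and you can walk round it: C2, O9, N6, C3, O7, and back to C2. C2 lies between the two ring oxygens, O7 and O9, and bears an oxygen outside the ring as a carbonyl group. N6 is the one nitrogen, joined to O9 on one side and to C3 on the other. C3 lies between N6 and O7 and bears the side chain through C5.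

And the side chain? C5 is a methylene carbon, joined to a second methylene, which carries the trifluoromethyl group. Look at the list again and you see that every changing bond at the chain runs through C5; the second methylene and the trifluoromethyl group have none.

What comes out? Two molecules, and the ring is gone. One is carbon dioxide, `O=[C:2]=[O:9]`, where C2 now bears two double bonds to oxygen, one of them to O9. The other is the isocyanate `[O:7]=[C:3]=[N:6][CH2:5]CC(F)(F)F`, where the new C5-N6 bond puts the chain on nitrogen, and C3 now bears only N6 and O7, each by a double bond.

Counted from the reactant at its lowest located minimum; in this class one molecule passes through the saddle point; all at B3LYP-D3(BJ)/def2-SVP in the gas phase, the geometries and harmonic frequencies too. Vibrations keep half a quantum each even at absolute zero: the zero-point energy; its change on the way to the saddle point goes into the barrier. This reaction's barrier: 39.0 kcal/mol in electronic energy, 35.7 kcal/mol with zero-point energy; the correction is -3.3 kcal/mol. 233 reactions counted for the class: a median correction of -3.2 kcal/mol, four in five between -3.3 kcal/mol and -3.0 kcal/mol. For a further reaction of the class: its electronic barrier less 3.2 kcal/mol, margin 0.2 kcal/mol: enough in at least four of five counted reactions. Here: 35.8 kcal/mol with the median correction, 35.7 kcal/mol by the calculation: 0.1 kcal/mol apart, inside the margin.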